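The forecaster thought at once of a ring closure in which the two ends of a four-carbon conjugated chain meet the two carbons of an alkene. The structures can be set down before that reasoning is followed: partner A is `[CH2:9]=[CH:5][C:1](=[CH2:4])Cl`, which bears C1, C4, C5 and C9, and partner B is `[CH2:3]=[CH:2]C=O`, which bears C2 and C3. Written with its labels, the reaction is `Cl[C:1]([CH:5]=[CH2:9])=[CH2:4].O=C[CH:2]=[CH2:3]>>O=C[C@H:2]1[CH2:4][C:1](Cl)=[CH:5][CH2:9][CH2:3]1`. In partner A the chlorine stands on C1, and the ends of the chain are C4 and C9. In partner B the aldehyde group stands on C2, and C3 is the methylene end.

What has to happen can be read off the drawing. C9-C3 forms and C4-C2 forms, and the product is a six-membered carbon ring. C9-C5, C1-C4 and C3-C2 each drop to a single bond. C5-C1 rises to a double bond.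

How high should the climb be? The forecaster reasoned that the aldehyde group draws electron density out of the alkene and that C3 should be the more electrophilic of its two carbons. It reasoned that the chlorine should enrich the neighbouring end C4 above the remote end C9. The forecaster argued that this pairing joins the enriched end to the less electrophilic carbon, so that the electronic help would not be used to the full. It also expected no extra stabilisation from the exo arrangement. The barrier was therefore expected to lie somewhat above that of the simplest pairing of this kind.

Which of the two new bonds should be the shorter at the saddle point? The forecaster expected the bond to the more electrophilic carbon to be further along, so that C9-C3 should be the shorter and C4-C2 the longer. It expected the difference between the two lengths to be moderate.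

Where on the way to the ring should the saddle point stand? The forecaster reasoned that both new bonds would still be long there and that the double bonds of both molecules would be largely intact, so the transition state should come early.

Now the calculation, beginning with the geometry. The reacting atoms form a ring of six at an exo saddle point with the aldehyde carbonyl group s-cis to the C3-C2 double bond, and the optimised structure has C9-C3 at 2.08 Å at the transition state. On this length, the forecast of 2.17 Å for C9-C3 was 0.09 Å too long, which counts as a hit. The other new bond appears with C4-C2 at 2.51 Å. The forecast of 2.43 Å for C4-C2 was 0.08 Å too short, which counts as a hit.

How far have the bonds come at that point? A convention is needed for the answer: bond orders are Wiberg bond orders in the IAO basis and charges are IAO charges, at B3LYP-D3(BJ)/def2-SVP. By this count, C9-C3 stands at 44% of its change in bond order at the transition state, and C4-C2 stands at 25% of its change in bond order. Among the bonds of the old double-bond pattern, the saddle point shows a C9-C5 bond order of 1.46, a C1-C4 bond order of 1.55 and a C3-C2 bond order of 1.46. The bond in the middle of the chain is found with a C5-C1 bond order of 1.32. Over the pair of new bonds, on average the two forming bonds stand at 34% of their change in bond order. As to the place of the saddle point on the path, the blind forecast that the transition state would be early holds: this is an early transition state.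

What does it cost to get there? For the energies a convention holds as well: unless something else is named, an energy here is an enthalpy at ωB97M-V/def2-TZVP on geometries from B3LYP-D3(BJ)/def2-SVP in the gas phase, and a barrier is counted from the separated molecules. Splitting the electronic climb into its parts, the 17.7 kcal/mol of electronic energy to distort partner A, the 9.8 kcal/mol of electronic energy to distort partner B and the electronic interaction energy of -16.5 kcal/mol between them add up to the barrier of 11.0 kcal/mol in electronic energy above the separated molecules at B3LYP-D3(BJ)/def2-SVP in the gas phase. For the enthalpy the calculation gives a 19.0 kcal/mol barrier in enthalpy above the separated molecules at ωB97M-V/def2-TZVP//B3LYP-D3(BJ)/def2-SVP in the gas phase. Against this number, the blind forecast of 20.5 kcal/mol for the barrier in enthalpy above the separated molecules at ωB97M-V/def2-TZVP//B3LYP-D3(BJ)/def2-SVP in the gas phase was 1.5 kcal/mol too high, which counts as a hit.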